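The groups at the reacting atoms can be read from the drawn reaction, `N#C[C:9]1=[C:2](c2cccc(F)c2)[C@@H:1]2O[C@H:5]1[CH:7]=[CH:6]2>>N#C[C:9]#[C:2]c1cccc(F)c1.o1[cH:1][cH:6][cH:7][cH:5]1`. As drawn, from left to right, this step is a retro-Diels-Alder loss of an alkyne from a 7-oxanorbornadiene to a furan. On the left stands a single molecule, `N#C[C:9]1=[C:2](c2cccc(F)c2)[C@H:1]2[CH:6]=[CH:7][C@@H:5]1O2`. Its carbon skeleton is a six-membered ring, and one oxygen atom bridges two carbons of that ring. These two bridgehead carbons are C1 and C5; each carries one hydrogen and is bonded to the oxygen. C1 has C2 as its neighbour on one side and C6 on the other, and C5 has C9 and C7 in the same way. C2 bears a phenyl ring with a fluorine in the meta position, C9 bears the cyano group, and a double bond joins C2 and C9. The second double bond of the ring joins C6 and C7, each of which carries one hydrogen. On the right stand two molecules. One is the alkyne `N#C[C:9]#[C:2]c1cccc(F)c1`, with the cyano group on C9 and the fluorophenyl ring on C2. The other is furan, `[cH:7]1[cH:6][cH:1]o[cH:5]1`, a five-membered ring of the oxygen with C1, C6, C7 and C5. Two bonds break, C1-C2 and C5-C9, and with them the two alkyne carbons leave the ring. The drawing shows no bond between atoms that were apart on the left. C9-C2 is double on the left and triple on the right. C1-C6 rises to a double bond and C7-C5 rises to a double bond, while C6-C7 drops to a single bond.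

By reaction energy is meant the difference between the separate, relaxed molecules of the two sides; both levels are run on one set of geometries, from B3LYP-D3(BJ)/def2-SVP; the energies are electronic, in the gas phase. The reaction energy of this step is 13.9 kcal/mol at B3LYP-D3(BJ)/def2-SVP, 10.0 kcal/mol at B3LYP-D3(BJ)/def2-TZVP; the shift is -3.9 kcal/mol. Among the 242 steps counted for this class, the median shift is -4.5 kcal/mol, with eight of ten between -6.1 kcal/mol and -3.8 kcal/mol; this step is among those counted and lies inside that span. On a further step of the class, the reaction energy at B3LYP-D3(BJ)/def2-TZVP is estimated as the one at B3LYP-D3(BJ)/def2-SVP less 4.5 kcal/mol, with a margin of 1.6 kcal/mol, that span's farthest reach from its median; it is the shift's spread that the margin measures: how near either level comes to the true value is another matter. On this step: 13.9 kcal/mol less 4.5 kcal/mol gives 9.4 kcal/mol, against 10.0 kcal/mol at B3LYP-D3(BJ)/def2-TZVP; the difference, 0.6 kcal/mol, is inside the margin. With the geometries unchanged, a better level, ωB97M-V/def2-TZVP, gives this step a reaction energy of +18.0 kcal/mol.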